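The forecaster could see the drawn structures and the bonds that change, and it could see no number of the calculation: no energy, no length, no bond order. The step it had before it is `C[C@H:5]1[O:8][C:4](=O)[CH2:3][CH:6]=[C:1]1c1ccccc1F>>C/[CH:5]=[C:1](\c1ccccc1F)[CH:6]=[CH2:3].O=[C:4]=[O:8]`.

The step drawn here, read from left to right, is a retro-hetero-Diels-Alder loss of carbon dioxide from a 3,6-dihydro-2-pyranone to a diene.

What do the structures themselves show? The reactant holds a six-membered ring of C5, O8, C4, C3, C6 and C1. C4 is the carbonyl carbon of that ring and C3 is a methylene. C5 bears the methyl group and C1 bears the fluorophenyl ring. C3-C4 breaks and C5-O8 breaks, and C4 leaves with O8 as carbon dioxide. C3-C6 rises to a double bond, C1-C5 rises to a double bond, and O8-C4 rises to a double bond, while C6-C1 drops to a single bond.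

How far should each breaking bond stretch on the way to the saddle point? The forecaster reasoned that a secondary allylic carbon such as C5 would carry partial positive or radical character comfortably. It expected the carbon-oxygen bond at C5 to be the further stretched of the two. It argued that C3-C4 would gain less from substituent stabilization, and that carbon dioxide would become fully stable only once both bonds were gone. Both bonds should stand beyond a normal single-bond length at the transition state.

Where on the path should the saddle point lie? The forecaster reasoned that a strong ester bond and a carbon-carbon bond must both be largely broken before carbon dioxide and the conjugated aryl diene pay off. It concluded that the transition state would be late.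

How high should the barrier be? The forecaster reasoned that both cleavages would have to be paid for in free energy before any gain. It judged that the aryl conjugation and the methyl group would lower the cost somewhat.

What does the calculation find at the saddle point? The optimised structure has a single imaginary frequency of 467i cm-1. Along the path the bonds change in one stage.

The carbon-oxygen bond comes next. The path starts with C5-O8 measuring 1.44 Å at the reactant end of the path and reaches C5-O8 measuring 2.22 Å at the transition state. The forecast of 2.25 Å for C5-O8 is 0.03 Å longer than the calculated value and counts as a hit.

The other breaking bond runs from C3-C4 measuring 1.52 Å at the reactant end of the path to C3-C4 measuring 1.77 Å at the transition state. The forecast of 2.15 Å for C3-C4 is 0.38 Å longer than the calculated value. As for the motion across the saddle point, C3-C4 makes up 69% of the stretching of the two breaking bonds in the imaginary mode, and C5-O8 makes up 31% of the stretching of the two breaking bonds in the imaginary mode.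

The next question needs a measure: the bond orders are of Wiberg's kind, in the IAO basis and the charges are IAO charges, at B3LYP-D3(BJ)/def2-SVP. The saddle point has C3-C4 with a bond order of 0.61 at the transition state and C5-O8 with a bond order of 0.25. Around the ring stand C3-C6 with a bond order of 1.30, C1-C5 with a bond order of 1.40 and C6-C1 with a bond order of 1.40. The leaving carbon dioxide unit has O8-C4 with a bond order of 1.52.

How far along the path does that place the step? C3-C4 has made 37% of its change in bond order, and C5-O8 has made 73% of its change in bond order. The two breaking bonds have made 55% of their change in bond order on average. The two cleavages have a synchronicity of 0.67 at the transition state. The blind forecast that the transition state would be late does not hold: this is a central transition state.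

What happens to the charge on the two atoms of the leaving unit? O8 goes from a charge of -0.34 e on O8 at the reactant end of the path to a charge of -0.46 e on O8 at the transition state. C4 goes from a charge of 0.52 e on C4 at the reactant end of the path to a charge of 0.54 e on C4 at the transition state.

That leaves the energy. Barriers are counted from the reactant at its lowest located minimum; unless something else is named they are given in free energy (harmonic, 1 atm), in the gas phase, at ωB97M-V/def2-TZVP//B3LYP-D3(BJ)/def2-SVP. The step as a whole has a reaction energy of -11.2 kcal/mol in free energy (harmonic, 1 atm) between the separate, relaxed molecules of the two sides at ωB97M-V/def2-TZVP//B3LYP-D3(BJ)/def2-SVP in the gas phase.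

The climb to the saddle point comes out as a 38.8 kcal/mol barrier in free energy (harmonic, 1 atm) above the reactant at its lowest located minimum at ωB97M-V/def2-TZVP//B3LYP-D3(BJ)/def2-SVP in the gas phase. The blind forecast of 36.0 kcal/mol for the barrier in free energy (harmonic, 1 atm) above the reactant at its lowest located minimum at ωB97M-V/def2-TZVP//B3LYP-D3(BJ)/def2-SVP in the gas phase lies 2.8 kcal/mol under the calculated value.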